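Let us put the step on the board: `CCOC(=O)[C@@H:2](C(C)C)[C:6](=O)[N:3]=[N+:5]=[N-:4]>>CCOC(=O)[C@@H:2](C(C)C)[N:3]=[C:6]=O.[N:5]#[N:4]`. C2-N3 has to form, and C2-C6 and N3-N5 have to break. C2 starts out bonded to C6, carrying the ester group, the isopropyl group and its hydrogen, and it ends bonded to N3. C6-N3 rises to a double bond, C6 keeps its oxygen, and N4-N5 rises to a triple bond as N5 and N4 leave as dinitrogen. As drawn, from left to right, this step is a Curtius rearrangement.

We have one saddle point on the board, and its height can be quoted in several ways, each of them correct. How high is it, and which number do we mean when we say the barrier? What does each move from the bare electronic energy towards a free energy do to that number?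

We begin with the bare electronic energy. Before we quote it, we agree on the ground rules: energies are given in electronic energy at ωB97M-V/def2-TZVP//B3LYP-D3(BJ)/def2-SVP in the gas phase, unless something else is named, and a barrier is counted from the reactant at its lowest located minimum. On those terms this step faces a barrier of 26.5 kcal/mol in electronic energy above the reactant at its lowest located minimum at ωB97M-V/def2-TZVP//B3LYP-D3(BJ)/def2-SVP in the gas phase.

Now we go down the kinds of energy, one at a time. Counting the zero-point energy, the step shows a barrier of 23.5 kcal/mol in electronic energy with zero-point energy above the reactant at its lowest located minimum at ωB97M-V/def2-TZVP//B3LYP-D3(BJ)/def2-SVP in the gas phase. We can also write this move as a shift: going from electronic energy to electronic energy with zero-point energy at B3LYP-D3(BJ)/def2-SVP in the gas phase lowers the barrier, counted from the reactant at its lowest located minimum, by 3.0 kcal/mol.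

Enthalpy is the next column on the board, and there the step shows a barrier of 23.9 kcal/mol in enthalpy above the reactant at its lowest located minimum at ωB97M-V/def2-TZVP//B3LYP-D3(BJ)/def2-SVP in the gas phase. As a shift, going from electronic energy to enthalpy at B3LYP-D3(BJ)/def2-SVP in the gas phase lowers the barrier, counted from the reactant at its lowest located minimum, by 2.5 kcal/mol.

Then comes the free energy with harmonic vibrations, and the step shows a barrier of 22.8 kcal/mol in free energy (harmonic, 1 atm) above the reactant at its lowest located minimum at ωB97M-V/def2-TZVP//B3LYP-D3(BJ)/def2-SVP in the gas phase. As a shift, going from electronic energy to free energy (harmonic, 1 atm) at B3LYP-D3(BJ)/def2-SVP in the gas phase lowers the barrier, counted from the reactant at its lowest located minimum, by 3.6 kcal/mol.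

Grimme's treatment places each vibration's entropy between that of a harmonic oscillator and that of a free rotor, the softer the vibration the closer to the rotor, while zero-point energy and enthalpy stay harmonic. With that treatment the step shows a barrier of 23.0 kcal/mol in free energy (low modes after Grimme, 1 atm) above the reactant at its lowest located minimum at ωB97M-V/def2-TZVP//B3LYP-D3(BJ)/def2-SVP in the gas phase. As a shift, going from electronic energy to free energy (low modes after Grimme, 1 atm) at B3LYP-D3(BJ)/def2-SVP in the gas phase lowers the barrier, counted from the reactant at its lowest located minimum, by 3.5 kcal/mol.

Now we change the standard state. The harmonic free energy then gives a barrier of 22.8 kcal/mol in free energy (harmonic, 1 M) above the reactant at its lowest located minimum at ωB97M-V/def2-TZVP//B3LYP-D3(BJ)/def2-SVP in the gas phase. The treatment after Grimme then gives a barrier of 23.0 kcal/mol in free energy (low modes after Grimme, 1 M) above the reactant at its lowest located minimum at ωB97M-V/def2-TZVP//B3LYP-D3(BJ)/def2-SVP in the gas phase.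

Where does the step lead? We close the board at the two ends of the path. The step has a reaction energy in electronic energy between the minima at the two ends of the path at ωB97M-V/def2-TZVP//B3LYP-D3(BJ)/def2-SVP in the gas phase that comes to -55.1 kcal/mol. We also note a reaction energy in electronic energy between the minima at the two ends of the path at B3LYP-D3(BJ)/def2-SVP in the gas phase that comes to -47.4 kcal/mol.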